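`C1CC1[N+:8](=[CH2:7])[O-:2].CN(C)/[CH:6]=[CH:5]/C#N`

Notes to self on this step. In the nitrone, C7 is a bare methylene end, N8 carries the cyclopropyl group and the formal positive charge, and O2 sits on N8 with the formal negative charge. In the alkene, C6 bears the dimethylamino group and C5 bears the cyano group. The reaction as drawn: `C1CC1[N+:8](=[CH2:7])[O-:2].CN(C)/[CH:6]=[CH:5]/C#N>>CN(C)[C@@H:6]1[O:2][N:8](C2CC2)[CH2:7][C@H:5]1C#N`. The step drawn here, read from left to right, is a 1,3-dipolar cycloaddition of a nitrone to an alkene. Two bonds form, C7-C5 and O2-C6, and the product has a five-membered ring of C5, C6, O2, N8 and C7.

The forecaster reasoned that the dimethylamino group and the cyano group would polarise the alkene strongly. It expected that polarisation to lower the barrier compared to a plain alkene. The forecaster thought the conjugation between the two groups would also make the alkene sluggish. For the energy of the whole step, the forecaster reasoned that two pi bonds would be traded for two sigma bonds, and it expected the step to release energy. It thought the lost conjugation and the weak nitrogen-oxygen bond kept in the ring would temper that.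

How high is the barrier? Unless something else is named, barriers are counted from the separated molecules and given in electronic energy, in the gas phase, at ωB97M-V/def2-TZVP//B3LYP-D3(BJ)/def2-SVP. This step's numbers are for its exo transition state. The calculation arrives at a barrier that comes to 15.9 kcal/mol in electronic energy above the separated molecules at ωB97M-V/def2-TZVP//B3LYP-D3(BJ)/def2-SVP in the gas phase. The blind forecast of 15.0 kcal/mol for the barrier in electronic energy above the separated molecules at ωB97M-V/def2-TZVP//B3LYP-D3(BJ)/def2-SVP in the gas phase lies 0.9 kcal/mol under the calculated value and counts as a hit.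

Now the kinds of energy, one at a time. First comes a barrier that comes to 17.4 kcal/mol in electronic energy with zero-point energy above the separated molecules at ωB97M-V/def2-TZVP//B3LYP-D3(BJ)/def2-SVP in the gas phase. Enthalpy brings a barrier that comes to 16.7 kcal/mol in enthalpy above the separated molecules at ωB97M-V/def2-TZVP//B3LYP-D3(BJ)/def2-SVP in the gas phase. The saddle point then has a barrier that comes to 30.7 kcal/mol in free energy (harmonic, 1 atm) above the separated molecules at ωB97M-V/def2-TZVP//B3LYP-D3(BJ)/def2-SVP in the gas phase. The next treatment places each vibration's entropy between that of a harmonic oscillator and that of a free rotor, closer to the rotor the softer the vibration, while the other vibrational terms stay harmonic. This treatment yields a barrier that comes to 31.3 kcal/mol in free energy (low modes after Grimme, 1 atm) above the separated molecules at ωB97M-V/def2-TZVP//B3LYP-D3(BJ)/def2-SVP in the gas phase. Switching the standard state gives a barrier that comes to 28.8 kcal/mol in free energy (harmonic, 1 M) above the separated molecules at ωB97M-V/def2-TZVP//B3LYP-D3(BJ)/def2-SVP in the gas phase. With both changes in place, the step has a barrier that comes to 29.4 kcal/mol in free energy (low modes after Grimme, 1 M) above the separated molecules at ωB97M-V/def2-TZVP//B3LYP-D3(BJ)/def2-SVP in the gas phase.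

Same geometries, other levels: the barrier in electronic energy above the separated molecules in the gas phase, always with the saddle point and the minima on both sides as optimised at B3LYP-D3(BJ)/def2-SVP, comes to 12.4 kcal/mol at B3LYP-D3(BJ)/def2-SVP, 14.6 kcal/mol at PBE0-D3(BJ)/def2-TZVP, 15.4 kcal/mol at ωB97X-D/6-311+G(d,p), 17.5 kcal/mol at ωB97X-D/def2-TZVP and 15.9 kcal/mol at ωB97M-V/def2-TZVP. Set against the geometry's own level one by one, with B3LYP-D3(BJ)/def2-SVP as the reference, PBE0-D3(BJ)/def2-TZVP//B3LYP-D3(BJ)/def2-SVP gives a barrier, counted from the separated molecules, that is 2.2 kcal/mol higher, in electronic energy in the gas phase. Likewise, with B3LYP-D3(BJ)/def2-SVP as the reference, ωB97X-D/6-311+G(d,p)//B3LYP-D3(BJ)/def2-SVP gives a barrier, counted from the separated molecules, that is 3.0 kcal/mol higher, in electronic energy in the gas phase. And with B3LYP-D3(BJ)/def2-SVP as the reference, ωB97X-D/def2-TZVP//B3LYP-D3(BJ)/def2-SVP gives a barrier, counted from the separated molecules, that is 5.1 kcal/mol higher, in electronic energy in the gas phase.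

Solvent comes last. At B3LYP-D3(BJ)/def2-SVP, in electronic energy, a conductor-like polarizable continuum model of toluene in place of the gas phase raises the barrier, counted from the separated molecules, by 1.9 kcal/mol. Next in line, at B3LYP-D3(BJ)/def2-SVP, in electronic energy, the SMD (solvation model based on density) continuum model of toluene in place of the gas phase raises the barrier, counted from the separated molecules, by 3.1 kcal/mol. Moving to the second solvent, at B3LYP-D3(BJ)/def2-SVP, in electronic energy, a conductor-like polarizable continuum model of acetonitrile in place of the gas phase raises the barrier, counted from the separated molecules, by 3.8 kcal/mol. Last of the four, at B3LYP-D3(BJ)/def2-SVP, in electronic energy, the SMD (solvation model based on density) continuum model of acetonitrile in place of the gas phase raises the barrier, counted from the separated molecules, by 3.9 kcal/mol.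

Now where the step leads. The step shows a reaction energy that comes to -4.9 kcal/mol in electronic energy between the minima at the two ends of the path at B3LYP-D3(BJ)/def2-SVP in the gas phase. It also has a reaction energy that comes to -14.2 kcal/mol in electronic energy between the minima at the two ends of the path at ωB97M-V/def2-TZVP//B3LYP-D3(BJ)/def2-SVP in the gas phase. The separated sides show a reaction energy that comes to -28.7 kcal/mol in electronic energy between the separate, relaxed molecules of the two sides at ωB97M-V/def2-TZVP//B3LYP-D3(BJ)/def2-SVP in the gas phase. The blind forecast of -21.0 kcal/mol for the reaction energy in electronic energy between the separate, relaxed molecules of the two sides at ωB97M-V/def2-TZVP//B3LYP-D3(BJ)/def2-SVP in the gas phase lies 7.7 kcal/mol over the calculated value.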